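The two reactants are `CC(N)[N:9]=[C:4]=O` and `C=[CH:5]C`, and the single product is `C=[C:5](C)[C:4](=O)[NH:9]C(C)N`. In the isocyanate, N9 carries a carbon that bears a methyl group and an amino group, and C4 sits between N9 and the terminal oxygen. In the alkene, C5 is the inner carbon of the double bond; it holds a methyl group, the terminal methylene carbon and H5.

Setting reactants and product side by side gives the list of changes. C4-C5 forms and N9-H5 forms, while C5-H5 breaks. The double bond N9-C4 of the reactant drops to a single bond in the amide. The carbon-carbon double bond of the alkene and the carbon-oxygen double bond are drawn double on both sides. The reacting atoms C4, C5, H5 and N9 close a ring of four atoms at the transition state.

What would one anticipate from the drawings alone? The forecaster reasoned that the step should be costly, since a vinylic bond from carbon to hydrogen was thought to be strong and unactivated. It reasoned that the hydrogen would have to shift within a cramped four-membered arrangement, and that the electron flow would be poorly aligned. The forecaster thought that the methyl group on C5 and the alkyl substituent on N9 would change this assessment only slightly. On geometry, the forecaster expected the new carbon-carbon bond to be long at the saddle point. It expected the breaking bond to hydrogen to be noticeably stretched. The forecaster judged hydrogen motion to be the cheaper coordinate, so it expected C5-H5 to be further along than C4-C5.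

The geometry comes next. The calculation gives, within the four-membered ring, lengths of 1.75 Å for C4-C5 and 1.51 Å for N9-H5 and 1.26 Å for C5-H5 at the transition state. On the carbon-carbon distance: the forecast of 2.05 Å for C4-C5 was 0.30 Å too long. On the breaking bond to hydrogen: the forecast of 1.35 Å for C5-H5 was 0.09 Å too long, which counts as a hit.

Distances of different kinds of bond are awkward to set against each other, and bond orders offer a common scale. A word on definitions: the bond orders are of Wiberg's kind, in the IAO basis and the charges are IAO charges, at B3LYP-D3(BJ)/def2-SVP on the data set's geometries. The calculation finds C4-C5 with a bond order of 0.60 at the transition state, N9-H5 with a bond order of 0.27 and C5-H5 with a bond order of 0.47. The fourth side of the ring appears as N9-C4 with a bond order of 1.49. Expressed as shares of each bond's change, C4-C5 has made 62% of its change in bond order, and N9-H5 has made 30% of its change in bond order. For the breaking bond, C5-H5 has made 50% of its change in bond order. On the two forming bonds: at the transition state, C4-C5 is further along than N9-H5. On the pair C5-H5 and C4-C5: the blind forecast that C5-H5 would be further along than C4-C5 at the transition state has the numbers leaning against it: they put C4-C5 ahead, though not by enough on every measure for a firm call. As to where the saddle point stands between the two sides, the transition state is central, and the three forming and breaking bonds have made 47% of their change in bond order on average at the transition state.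

How is charge distributed over the ring? The calculation places 0.28 e on H5 and -0.46 e on N9. The two carbon atoms carry 0.43 e on C4 and -0.14 e on C5.

Only now does the question of height arise. On convention: barriers are counted from the separate reactants, each as the data set optimised it on its own; unless something else is named they are given in electronic energy, in the gas phase, at B3LYP-D3/TZVP. The energies are the RGD1 data set's own, at B3LYP-D3/TZVP; the set assigned the saddle point to this reaction with a trained classifier and reports no path followed from it at a DFT level; bond orders and charges are ours, at B3LYP-D3(BJ)/def2-SVP on the data set's geometries. For the addition the calculation gives a 60.3 kcal/mol barrier in electronic energy at B3LYP-D3/TZVP in the gas phase (above the separate reactants, each as the data set optimised it on its own). On this quantity: the blind forecast of 45.0 kcal/mol for the barrier in electronic energy at B3LYP-D3/TZVP in the gas phase (above the separate reactants, each as the data set optimised it on its own) was 15.3 kcal/mol too low. Comparing the two sides, the calculation gives a -17.4 kcal/mol reaction energy in electronic energy at B3LYP-D3/TZVP in the gas phase (between the molecules of the two sides, each as the data set optimised it on its own). For the back reaction, the amide faces a reverse barrier of 77.6 kcal/mol in electronic energy at B3LYP-D3/TZVP in the gas phase (above the product as the data set optimised it on its own).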